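The forecaster saw the two drawn reactants, the two products, the list of bonds that change, and the level and medium asked for. It saw no energy, no length and no charge from the calculation.

What do the structures say? The reaction is `C[Se][CH:1]=[CH2:10].C[C:9](=[O:6])[O:8][OH:4]>>C[Se][C@@H:1]1[CH2:10][O:4]1.C[C:9]([OH:6])=[O:8]`, and partner A is `[CH2:10]=[CH:1][Se]C`, which bears C1 and C10, and partner B is `C[C:9](=[O:6])[O:8][OH:4]`, which bears O4, O6, H4, O8 and C9. A three-membered ring of two carbons and one oxygen stands in the product. C10-O4 forms and C1-O4 forms. O4-O8 breaks. O4-H4 breaks and H4-O6 forms, so the hydrogen ends on the other oxygen of the acid.

How did the forecaster get to a barrier? The forecaster reasoned that the climb depends on how easily the alkene pushes electron density into the weak oxygen-oxygen bond. It reasoned that the selenium group on C1 acts as a donor toward the double bond, and that this should ease the charge transfer. The barrier was therefore expected to lie under that of a plain alkene.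

How did it get to the lengths? The forecaster thought that the selenium group would make C10 the richer carbon, so that O4 should come closer to C10 than to C1. The hydrogen was expected to stay mainly with O4 at the saddle point, and H4-O6 should then be shortened only in part. The forecaster argued that carbon-oxygen distances still away from their final values would go with an early saddle point.

Now the calculation, beginning with geometry. The optimised saddle point has a single imaginary frequency of 451i cm-1. On the terminal carbon it shows a C10-O4 distance of 1.95 Å at the transition state, against a C10-O4 distance of 1.45 Å at the product end of the path. The blind forecast of 2.02 Å for C10-O4 at the transition state came out 0.07 Å too long, which counts as a hit.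

Where is the other carbon? C10-O4 at the transition state, 1.95 Å, is shorter than C1-O4, 2.45 Å.

Where is the hydrogen? The saddle point has an H4-O6 distance of 1.70 Å at the transition state and an O4-H4 distance of 1.00 Å. As to the contact with O6, the forecast of 1.55 Å for H4-O6 came out 0.15 Å too short, which counts as a hit.

How far have the bonds come? Here by bond order is meant the Wiberg bond order in the IAO basis, by charge the IAO charge, at B3LYP-D3(BJ)/def2-SVP. For the peroxide bond, O4-O8 stands at 48% of its change in bond order at the transition state, and for the terminal carbon, C10-O4 stands at 41% of its change in bond order. The inner carbon comes next: C1-O4 stands at 15% of its change in bond order. For the hydrogen, H4-O6 stands at 9% of its change in bond order and O4-H4 stands at 6% of its change in bond order. Over all five, the several forming and breaking bonds have made 24% of their change in bond order on average. On the place of the saddle point along the path: the blind forecast that the transition state would be early holds: the saddle point is early.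

What is the sequence? The path runs in two stages through a single transition state, with no minimum between them. Within it, along the path C10-O4 changes before C1-O4, and along the path O4-O8 changes before O4-H4.

Which way does charge go? In the calculation partner A has given up 0.33 e of charge at the transition state. Among the frontier orbitals, the gap from the HOMO of partner A to the LUMO of partner B at B3LYP-D3(BJ)/def2-SVP, 5.3 eV, is smaller than the gap from the HOMO of partner B to the LUMO of partner A at B3LYP-D3(BJ)/def2-SVP, 8.0 eV.

How high is the climb? For the energies, barriers are counted from the complex of the two partners; unless something else is named they are given in electronic energy, in the gas phase, at ωB97M-V/def2-TZVP//B3LYP-D3(BJ)/def2-SVP. Splitting the saddle point into its two parts, the electronic distortion energy of partner A at B3LYP-D3(BJ)/def2-SVP in the gas phase, 2.4 kcal/mol, is smaller than that of partner B, 26.0 kcal/mol. Against this cost stands an electronic interaction energy of -18.7 kcal/mol between the two distorted partners at the transition state at B3LYP-D3(BJ)/def2-SVP in the gas phase. The step ends with a reaction energy of -50.6 kcal/mol in electronic energy between the minima at the two ends of the path at ωB97M-V/def2-TZVP//B3LYP-D3(BJ)/def2-SVP in the gas phase. Two of the other functionals give a 16.6 kcal/mol barrier in electronic energy above the complex of the two partners at B3LYP-D3(BJ)/def2-TZVP//B3LYP-D3(BJ)/def2-SVP in the gas phase and a 28.1 kcal/mol barrier in electronic energy above the complex of the two partners at ωB97X-D/def2-SVP//B3LYP-D3(BJ)/def2-SVP in the gas phase. At the reference level the result is a 29.1 kcal/mol barrier in electronic energy above the complex of the two partners at ωB97M-V/def2-TZVP//B3LYP-D3(BJ)/def2-SVP in the gas phase. The blind forecast of 13.0 kcal/mol for the barrier in electronic energy above the complex of the two partners at ωB97M-V/def2-TZVP//B3LYP-D3(BJ)/def2-SVP in the gas phase came out 16.1 kcal/mol too low.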